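The forecaster thought at once of a four-centre swap of two single bonds. What do the drawn structures themselves say? In `C[CH:2](C)CC(O)[C:1](=O)[CH3:3]` the hydrogen H2 sits on C2, which also carries two methyl groups, and the methyl carbon C3 hangs on the carbonyl carbon C1. The products are `C[C:2]1(C)CC(O)[C:1]1=O` and `[CH4:3]`. C2-H2 breaks and C3-C1 breaks. C3-H2 forms and C2-C1 forms, and this new bond closes a ring of four carbon atoms. The reacting atoms C2, H2, C3 and C1 themselves make a ring of four atoms at the transition state.

What would have to be known to guess the height of the climb? The forecaster reasoned that no metal and no lone pair assists the exchange. It reasoned that the four electrons would have to pass through an antibonding arrangement, so the barrier should be very high. The forecaster judged that the carbonyl oxygen stands outside the reacting ring and could only polarise the departing bond. The forecaster thought that the two methyl groups on C2 would weaken the bond to H2 and would help somewhat. Where on the path would the saddle point lie? The forecaster expected the step to cost energy, so it expected a transition state on the product side of the midpoint. From that position it expected the bond from C2 to H2 to be stretched and the bond from C3 to C1 to be elongated already.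

Now the geometry. How long are the two breaking bonds to begin with? The calculation gives C2-H2 at 1.10 Å at the reactant end of the path and C3-C1 at 1.51 Å. How long are all four at the saddle point? There the calculation gives lengths of 1.43 Å for C3-H2 and 2.00 Å for C2-C1 and 1.60 Å for C2-H2 and 1.96 Å for C3-C1 at the transition state.

Lengths alone leave open how much bonding remains, and that needs a definition: by bond order is meant the Wiberg bond order in the IAO basis, by charge the IAO charge, at B3LYP-D3(BJ)/def2-SVP. By this count, C2-H2 has made 80% of its change in bond order at the transition state, and C3-C1 has made 58% of its change in bond order. For the two forming bonds, C3-H2 has made 30% of its change in bond order, and C2-C1 has made 43% of its change in bond order. Over the whole set, on average the four forming and breaking bonds stand at 53% of their change in bond order. As for the course of the path, the path has a single stage.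

Only now does the energy come into question, and it needs its convention: barriers are counted from the minimum at the reactant end of the path; unless something else is named they are given in electronic energy, in the gas phase, at M06-2X/def2-TZVP//B3LYP-D3(BJ)/def2-SVP. The calculation gives a barrier of 98.0 kcal/mol in electronic energy above the minimum at the reactant end of the path at M06-2X/def2-TZVP//B3LYP-D3(BJ)/def2-SVP in the gas phase. Across the step it gives a reaction energy of 20.8 kcal/mol in electronic energy between the minima at the two ends of the path at M06-2X/def2-TZVP//B3LYP-D3(BJ)/def2-SVP in the gas phase.

What became of each item? On the height of the climb: the blind forecast of 98.0 kcal/mol for the barrier in electronic energy above the minimum at the reactant end of the path at M06-2X/def2-TZVP//B3LYP-D3(BJ)/def2-SVP in the gas phase came out exactly right, which counts as a hit. On the place of the saddle point: the blind forecast that the transition state would be late does not hold: the transition state is central. On the bond from C2 to the migrating hydrogen: the blind forecast of 1.45 Å for C2-H2 at the transition state came out 0.15 Å too short, which counts as a hit. On the bond to the departing methyl group: the forecast of 2.15 Å for C3-C1 came out 0.19 Å too long.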